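Begin at the reactant end of the path, before any bond has started to change, with the reaction as drawn: `C1CC([C@H:4]2[c:2]3[cH:10][cH:5][cH:11][cH:1][c:6]3[CH2:8]2)C1>>C1CC(/[CH:4]=[c:2]2\[cH:10][cH:5][cH:11][cH:1][c:6]2=[CH2:8])C1`.

The step drawn here, read from left to right, is an electrocyclic ring opening of a cyclobutene.

What do you have on the left? Take the reactant on its own, `[cH:11]1[cH:5][cH:10][c:2]2[c:6]([cH:1]1)[CH2:8][C@H:4]2C1CCC1`. A benzene ring, made of C2, C10, C5, C11, C1 and C6, shares its edge C2-C6 with a four-membered ring. You can walk round that small ring yourself: from C2 to C4, on to C8, then to C6 and back to C2.

Which atoms carry what? C8 is a methylene carbon with two hydrogens and nothing else on it. C4 bears one hydrogen and a cyclobutyl group, and it is drawn as a stereocentre. C2 and C6 are the two ring-fusion carbons and carry no hydrogen. Their neighbours in the benzene ring, C10 and C1, each carry one hydrogen, and C5 and C11 do the same. The cyclobutyl group is the one substituent on the reacting atoms.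

And on the right? Look at the product, `[CH2:8]=[c:6]1[cH:1][cH:11][cH:5][cH:10]/[c:2]1=[CH:4]\C1CCC1`. The four-membered ring of the reactant is gone, and the six-membered ring remains. Which bond is lost? C8-C4 breaks. It is the one bond that breaks in this step, and no new bond forms.

What happens to the two carbons that have come apart? C8-C6 rises to a double bond, and C8 is now a methylene end. C2-C4 rises to a double bond, and C4 keeps its hydrogen and its cyclobutyl group.

Now go round the six-membered ring. C2-C6 drops to a single bond. C6-C1 drops to a single bond as well. C11-C1 rises to a double bond, and C5-C10 rises to a double bond.

How many double bonds can you count in the product? Four: two inside the six-membered ring and two running out of it, side by side, from C2 and C6. The cyclobutyl group is drawn the same on both sides, and none of its bonds changes.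

A bond's progress is the share made of its change in Wiberg bond order from end to end of the path; the energies, electronic, in the gas phase, at B3LYP-D3(BJ)/def2-SVP, count from the minimum at the reactant end of the path.

The barrier comes to 39.4 kcal/mol, the reaction energy to +14.2 kcal/mol.

The saddle point has C8-C4 at 2.30 Å (bond order 0.58).

The breaking bond has come 47% of its way at the saddle point; the 210 steps of its class computed alike show a median of 45%, eight of ten between 41% and 49%: this step lies inside that span.

Halved at the median of their reaction energies, -9.5 kcal/mol, these steps show a median of 46% at the saddle points of the more downhill half and of 43% in the other half: 3 points apart, the more downhill half the further along, but step by step no tie bears it out (a correlation of +0.08 between reaction energy and progress): in this class the two halves do not part clearly; this step is of the less downhill half.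

Three classes, computed alike and ordered by their median reaction energies, each with that median and, behind it, the median of how far the bonds have come at its saddle points: 123 steps of the kind a 1,3-dipolar cycloaddition of an azomethine ylide to an alkyne: -67.2 kcal/mol, 21%; 142 steps of the kind a loss of carbon dioxide from a beta-lactone ([2+2] cycloreversion to an alkene): -14.7 kcal/mol, 59%; this step's own class, 210 steps: -9.5 kcal/mol, 45%.

Eight of ten or more of the steps of this step's class keep within 4 points of its median; allow for as much on a next step of the class.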